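Notes to self on one step: `N#CC[N:2]=[N+:5]=[N-:7].c1coc(C[C:6]#[CH:9])n1>>N#CC[n:2]1[n:5][n:7][cH:9][c:6]1Cc1ncco1`. Read the groups off first. Partner A is `N#CC[N:2]=[N+:5]=[N-:7]`, which bears N2, N5 and N7, and partner B is `[CH:9]#[C:6]Cc1ncco1`, which bears C6 and C9. N2 carries a methylene group, and that methylene bears the cyano group. C6 carries a methylene group of its own, and this one leads to the oxazole ring. C9 carries a hydrogen. N7 is the end of the azide with no substituent.

As drawn, from left to right, this step is a 1,3-dipolar cycloaddition of an azide to an alkyne.

The two bonds to make are N2-C6 and N7-C9, and with them a ring closes through N2, N5, N7, C9 and C6. The two methylene groups end up on neighbouring ring atoms, N2 and C6.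

What should the structures alone lead one to think? The forecaster reasoned that the methylene keeps the oxazole ring out of conjugation with the triple bond, so the alkyne should behave like a simple terminal one. The forecaster judged that the cyano group acts inductively from one carbon away and should trim the barrier only a little. The barrier should therefore stay close to what two unactivated partners would need. The forecaster mistook N7 for the more nucleophilic end of the dipole, which in an azide is the substituted nitrogen, here N2, and reasoned that C9 is the more accessible carbon. N2 should be the more encumbered nitrogen and C6 the more substituted carbon, so N2-C6 should lag. N7-C9 should then be further along, with a shorter forming distance than N2-C6 and a bond order further toward its product value.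

Now the saddle point itself. The optimised structure has 2.22 Å for N2-C6 and 2.15 Å for N7-C9 at the transition state. The forecast of 2.30 Å for N2-C6 proved 0.08 Å too long, which counts as a hit. The forecast of 2.20 Å for N7-C9 proved 0.05 Å too long, which counts as a hit. For scale, the product end of the path has an N2-C6 distance of 1.36 Å at the product end of the path and an N7-C9 distance of 1.36 Å.

Bond orders are Wiberg bond orders in the IAO basis, at B3LYP-D3(BJ)/def2-SVP. How far has each forming bond come? The saddle point has N2-C6 with a bond order of 0.26 at the transition state and N7-C9 with a bond order of 0.32. And N5-N7 and C6-C9, the bonds present in the partners? The same structure has N5-N7 with a bond order of 2.13 and C6-C9 with a bond order of 2.54. N2-C6 stands at 21% of its change in bond order, and N7-C9 stands at 23% of its change in bond order. The blind forecast that N7-C9 would be further along than N2-C6 at the transition state does not hold: at the transition state, N7-C9 and N2-C6 are about equally far along. On average the two forming bonds stand at 22% of their change in bond order at the transition state, and the transition state is early. The path runs in one stage.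

How high is the climb to this point? The level is PBE0-D3(BJ)/def2-TZVP//B3LYP-D3(BJ)/def2-SVP in the gas phase, the energies are given in enthalpy and a barrier is counted from the separated molecules, unless something else is named. The climb comes out as a barrier of 13.1 kcal/mol above the separated molecules, in enthalpy at PBE0-D3(BJ)/def2-TZVP//B3LYP-D3(BJ)/def2-SVP in the gas phase. The blind forecast of 25.0 kcal/mol for the barrier in enthalpy above the separated molecules at PBE0-D3(BJ)/def2-TZVP//B3LYP-D3(BJ)/def2-SVP in the gas phase proved 11.9 kcal/mol too high.

What does it cost to bend each partner into shape, and what comes back from their contact? In the calculation, the 18.7 kcal/mol of electronic energy to distort partner A, the 8.1 kcal/mol of electronic energy to distort partner B and the electronic interaction energy of -18.7 kcal/mol between them add up to the barrier of 8.1 kcal/mol in electronic energy above the separated molecules at B3LYP-D3(BJ)/def2-SVP in the gas phase. Which frontier pair lies closer? The gap from the HOMO of partner A to the LUMO of partner B at B3LYP-D3(BJ)/def2-SVP, 7.6 eV, is larger than the gap from the HOMO of partner B to the LUMO of partner A at B3LYP-D3(BJ)/def2-SVP, 5.3 eV.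

And where does the step end? It ends with a -77.2 kcal/mol reaction energy between the separate, relaxed molecules of the two sides, in enthalpy at PBE0-D3(BJ)/def2-TZVP//B3LYP-D3(BJ)/def2-SVP in the gas phase. For steps of this kind the more reliable ωB97M-V/def2-TZVP puts the reaction energy about 3 kcal/mol higher than PBE0-D3(BJ)/def2-TZVP does, which would make it about -74 kcal/mol in enthalpy for this step. For steps of this kind ωB97M-V/def2-TZVP puts the barrier about 3 kcal/mol higher than PBE0-D3(BJ)/def2-TZVP does.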